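The question is what the barrier of the step `COC(=O)C[C:5]#[C:2][CH2:1][O:8][S:3]C>>COC(=O)C[C:5](=[C:2]=[CH2:1])[S@:3](C)=[O:8]` is, and which numbers that word can stand for.

In the reactant, C1 is a methylene carbon bonded to O8 and to the alkyne carbon C2. S3 is bonded to O8 and bears a methyl group. C5, the other alkyne carbon, bears a methylene group, and that methylene is joined to the carbonyl carbon of the methyl ester. In the product, S3 is bonded to C5, to the methyl group and to O8, and C5, C2 and C1 form an allene. C5-S3 forms and C1-O8 breaks. C2-C1 rises to a double bond, O8-S3 rises to a double bond, and C5-C2 drops from a triple to a double bond. At the transition state the reacting atoms C1, C2, C5, S3 and O8 form a ring of five atoms.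

The step drawn here, read from left to right, is a [2,3]-sigmatropic rearrangement of a propargylic sulfenate to an allenyl sulfoxide.

The forecaster reasoned that a weak sulfur-oxygen single bond and a weak carbon-oxygen bond would give way to a strong sulfur-oxygen double bond and a new carbon-sulfur bond. It expected the turn of an internal alkyne into an allene to work against that gain. The forecaster concluded that the reaction would be clearly exothermic. The forecaster thought that the linear alkyne would have to bend for the sulfur to reach C5; it expected the exothermic character to keep the climb in check.

For the answer, the level is ωB97M-V/def2-TZVP//B3LYP-D3(BJ)/def2-SVP in the gas phase, the energies are given in electronic energy and a barrier is counted from the reactant at its lowest located minimum, unless something else is named. The calculation gives a barrier of 22.2 kcal/mol in electronic energy above the reactant at its lowest located minimum at ωB97M-V/def2-TZVP//B3LYP-D3(BJ)/def2-SVP in the gas phase.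

The blind forecast of 20.0 kcal/mol for the barrier in electronic energy above the reactant at its lowest located minimum at ωB97M-V/def2-TZVP//B3LYP-D3(BJ)/def2-SVP in the gas phase turned out 2.2 kcal/mol too low.

Zero-point energy enters next, with a barrier of 20.9 kcal/mol in electronic energy with zero-point energy above the reactant at its lowest located minimum at ωB97M-V/def2-TZVP//B3LYP-D3(BJ)/def2-SVP in the gas phase. Enthalpy brings a barrier of 20.4 kcal/mol in enthalpy above the reactant at its lowest located minimum at ωB97M-V/def2-TZVP//B3LYP-D3(BJ)/def2-SVP in the gas phase. The harmonic free energy comes to a barrier of 21.6 kcal/mol in free energy (harmonic, 1 atm) above the reactant at its lowest located minimum at ωB97M-V/def2-TZVP//B3LYP-D3(BJ)/def2-SVP in the gas phase. Treating the low modes after Grimme gives a barrier of 21.4 kcal/mol in free energy (low modes after Grimme, 1 atm) above the reactant at its lowest located minimum at ωB97M-V/def2-TZVP//B3LYP-D3(BJ)/def2-SVP in the gas phase.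

The standard state of a free energy is the reference condition at which each species is counted: a fixed pressure for a gas, a fixed concentration for a dissolved species. On the concentration scale, the harmonic treatment yields a barrier of 21.6 kcal/mol in free energy (harmonic, 1 M) above the reactant at its lowest located minimum at ωB97M-V/def2-TZVP//B3LYP-D3(BJ)/def2-SVP in the gas phase. The Grimme treatment on that scale yields a barrier of 21.4 kcal/mol in free energy (low modes after Grimme, 1 M) above the reactant at its lowest located minimum at ωB97M-V/def2-TZVP//B3LYP-D3(BJ)/def2-SVP in the gas phase.

The step ends with a -1.8 kcal/mol reaction energy in electronic energy between the minima at the two ends of the path at ωB97M-V/def2-TZVP//B3LYP-D3(BJ)/def2-SVP in the gas phase. The same path also has a 7.5 kcal/mol reaction energy in electronic energy between the minima at the two ends of the path at B3LYP-D3(BJ)/def2-SVP in the gas phase. The two species come to a -4.7 kcal/mol reaction energy in electronic energy between the reactant and the product, each at its lowest located minimum at ωB97M-V/def2-TZVP//B3LYP-D3(BJ)/def2-SVP in the gas phase.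

The blind forecast of -16.0 kcal/mol for the reaction energy in electronic energy between the reactant and the product, each at its lowest located minimum at ωB97M-V/def2-TZVP//B3LYP-D3(BJ)/def2-SVP in the gas phase turned out 11.3 kcal/mol too low.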